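`[CH:2]#[N+:4][NH-:9].CCOC(=O)[C:7]1=[CH:3]CCCC1`

Five atoms make up the ring in which the bonds change: C2, N4 and N9 from the one partner, C3 and C7 from the other. The reaction as drawn is `[CH:2]#[N+:4][NH-:9].CCOC(=O)[C:7]1=[CH:3]CCCC1>>CCOC(=O)[C@@:7]12CCCC[C@@H:3]1[CH:2]=[N:4][NH:9]2`. As drawn, from left to right, this step is a 1,3-dipolar cycloaddition of a nitrile imine to an alkene.

The left-hand partner is a chain of three atoms. C2 carries one hydrogen and is drawn with a triple bond to N4. N4 carries the formal plus charge, and N9, with its hydrogen, carries the formal minus charge. The other partner is a six-membered carbon ring with an ester group on it. The ester group stands on C7, and C7 is joined to C3 by the ring's double bond. C3 carries one hydrogen.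

Two bonds form: C2-C3 and N9-C7. C3-C7 drops to a single bond, and C2-N4 is drawn double on the right-hand side. So N9 ends up bonded to the carbon that holds the ester group, and C2 to the carbon that holds the hydrogen. The formal charges on N4 and N9 are gone from the drawn product, and the new five-membered ring shares C3-C7 with the old six-membered ring. Three things matter to anyone planning this step: where the top of the climb sits, how high it is, and how the two new bonds share the work.

Now to the calculation. Unless something else is named, an energy here is an electronic energy at B3LYP-D3(BJ)/def2-SVP in the gas phase and a barrier is counted from the complex of the two partners. The charges are IAO charges and the bond orders are of Wiberg's kind, in the IAO basis. Along the computed path, take the pairs C2 with C3 and N9 with C7: the point at 3% of the stretch of the path in which the bonds change has an electronic energy at B3LYP-D3(BJ)/def2-SVP in the gas phase of 7.3 kcal/mol above the complex of the two partners, with 2.58 Å for C2-C3 (bond order 0.08), 2.73 Å for N9-C7 (0.04).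

Where does the transition state lie? The transition state is reached at 29% of the stretch of the path in which the bonds change. How high is that top? The climb comes out as a 12.3 kcal/mol barrier in electronic energy above the complex of the two partners at B3LYP-D3(BJ)/def2-SVP in the gas phase. Right beside it stands a 13.4 kcal/mol barrier in electronic energy above the complex of the two partners at ωB97M-V/def2-TZVP//B3LYP-D3(BJ)/def2-SVP in the gas phase. The transition state is s-cis: the carbonyl group on C7 has its oxygen on the same side of its bond to C7 as the double bond C3-C7.

How far have the two forming bonds come at that top? The two forming bonds have made 25% of their change in bond order at the transition state, on average: by that measure (under 40% early, over 60% late) it is early; where it lies on the way, in per cent of the stretch, is another measure. Do C2-C3 and N9-C7 change together or one after the other? Along the path N9-C7 lags behind C2-C3. In numbers, C2-C3 reaches half of its change at 39% of the stretch of the path in which the bonds change, and N9-C7 reaches half of its change at 59% of that stretch. The path runs in one stage.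

Look again at C2-C3 and N9-C7: the point at 74% of the stretch of the path in which the bonds change has an electronic energy at B3LYP-D3(BJ)/def2-SVP in the gas phase of 16.3 kcal/mol below the complex of the two partners, with 1.58 Å for C2-C3 (bond order 0.93), 2.04 Å for N9-C7 (0.63). From the point at 74% of that stretch the energy has 33.8 kcal/mol yet to fall to the minimum at the product end of the path. The calculation gives a -50.1 kcal/mol reaction energy in electronic energy between the minima at the two ends of the path at B3LYP-D3(BJ)/def2-SVP in the gas phase. This step's reaction energy is better taken from ωB97M-V/def2-TZVP, which on the same geometries gives -59.7 kcal/mol.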